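`[CH2:9]=[S+:4][O-:2].C/[CH:8]=[CH:5]\c1cccc([N+](=O)[O-])c1`

Two bonds have to be made here, C9-C5 and O2-C8, and we put the whole step on the board: `[CH2:9]=[S+:4][O-:2].C/[CH:8]=[CH:5]\c1cccc([N+](=O)[O-])c1>>C[C@H:8]1[O:2][S:4][CH2:9][C@H:5]1c1cccc([N+](=O)[O-])c1`. On the left stands `[CH2:9]=[S+:4][O-:2]`, a small molecule in which C9 is doubly bonded to S4, S4 carries a formal positive charge, and O2, bonded to S4, carries a formal negative charge. Its partner is `C/[CH:8]=[CH:5]\c1cccc([N+](=O)[O-])c1`, an alkene drawn cis, with the methyl group on C8 and a benzene ring bearing a nitro group on C5. What has to give way is drawn on the same two molecules: C9-S4 drops to a single bond, and C5-C8 drops to a single bond. The nitro group and the benzene ring take no part in the drawn changes. On the right we have `C[C@H:8]1[O:2][S:4][CH2:9][C@H:5]1c1cccc([N+](=O)[O-])c1`. Walking round its ring from C8 we pass O2, S4, C9 and C5 and come back to C8, so the ring has five atoms, and C8 and C5 are now stereocentres.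

The step drawn here, read from left to right, is a 1,3-dipolar cycloaddition of a sulfine (a thiocarbonyl oxide) to an alkene. At the transition state the reacting atoms form a ring of five atoms, and the geometry is the exo one.

We need two conventions for what follows. Energies are given in electronic energy at B3LYP-D3(BJ)/def2-SVP in the gas phase, unless something else is named, and a barrier is counted from the complex of the two partners. The bond orders are of Wiberg's kind, in the IAO basis.

We start the walk at C9 and C5, and at O2 and C8, the two pairs of atoms that have to be joined. At 26% of the stretch of the path in which the bonds change the electronic energy at B3LYP-D3(BJ)/def2-SVP in the gas phase is 15.7 kcal/mol above the complex of the two partners, with C9-C5 at 2.48 Å (bond order 0.15), O2-C8 at 2.33 Å (0.15).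

Where on the path does the transition state lie? The transition state comes at 45% of the stretch of the path in which the bonds change. Judged by how far the bond changes have come, the transition state is early. The path runs in one stage.

How high does the transition state stand? The calculation gives a barrier of 19.6 kcal/mol in electronic energy above the complex of the two partners at B3LYP-D3(BJ)/def2-SVP in the gas phase. Beside it the calculation places a barrier of 26.6 kcal/mol in electronic energy above the complex of the two partners at ωB97M-V/def2-TZVP//B3LYP-D3(BJ)/def2-SVP in the gas phase.

What do C9-C5 and O2-C8 come to beyond the transition state? At 99% of the stretch of the path in which the bonds change the electronic energy at B3LYP-D3(BJ)/def2-SVP in the gas phase is 22.6 kcal/mol below the complex of the two partners, with C9-C5 at 1.61 Å (bond order 0.96), O2-C8 at 1.57 Å (0.89). At 99% of that stretch the path is not yet at its end: the energy there lies 12.7 kcal/mol above the minimum at the product end of the path. The whole step comes with a reaction energy of -35.3 kcal/mol in electronic energy between the minima at the two ends of the path at B3LYP-D3(BJ)/def2-SVP in the gas phase. A basis as small as def2-SVP describes oxidised sulfur poorly. B3LYP-D3(BJ)/def2-SVP puts this step's reaction energy too low: on the same geometries ωB97M-V/def2-TZVP gives -31.2 kcal/mol.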